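The saturated oxygen ring with its amino and difluorophenyl groups, and the fused pair of pyrazole and nitrogen ring that it carries, stay the same on both sides of the step in this molecule: `N[C@H]1C[C@@H](N2Cc3[nH][n:8][c:4]([NH:5][C:1](=[O:6])[CH:7]4C[CH2:2]4)c3C2)CO[C@@H]1c1cc(F)ccc1F`. What happens here is a turn about the carbon-nitrogen bond in an N-aryl amide. The axis joins the carbonyl carbon C1 to the amide nitrogen N5, and the pyrazole ring supplies the aryl group. Both energies and geometries were computed with the neural network potential OrbMol v2. On the carbonyl side of the axis sit O6 and a cyclopropane ring, attached through its methine carbon C7, with C2 as one of its methylene carbons. On the nitrogen side sit H5 and the pyrazole carbon C4, which is bonded to the ring nitrogen N8 and lies at the far end of the amide from the cyclopropane ring.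

The drawing leaves several questions open. Which substituent of N5 lies beside O6 at each end, and how do the two pass the carbonyl group? Does the axis stretch as the turn proceeds? Does N5 keep its three bonds in one plane at the top? Do the pyrazole and the cyclopropane ring stay still while the amide turns? What does the passage cost, and do the two forms lie level?

C4 and H5 trade places: C4 is on the side of O6 in the starting form, H5 in the final form. The torsion O6-C1-N5-H5 moves from about 180° in the starting form to 73° at the top of the barrier and to about 5° in the final form. At the top of the barrier the torsion angle O6-C1-N5-C4 comes to -54°; it is about 0° in the starting form and about 180° in the final form. At the top of the barrier C4 and H5 straddle the carbonyl plane and lean toward O6. C1-N5 passes from 1.37 Å in the starting form to 1.46 Å at the top of the barrier and to 1.38 Å in the final form. The angle sum at N5 reads about 335° at the top of the barrier, against 360° in the starting form and 360° in the final form. C4-N5 turns as well on the way: in the starting form the departure from flat about C4-N5 is about 5°, at the top of the barrier about 50°, in the final form about 45°. C1-C7 turns as well on the way: in the starting form the dihedral angle N5-C1-C7-C2 is about 40°, at the top of the barrier 27°, in the final form about -150°.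

Counting starts at the first minimum, in gas-phase electronic energy, except where stated. The crossing carries a barrier of 15.5 kcal/mol in electronic energy and a return barrier of 13.3 kcal/mol in electronic energy. The path started from a single initial conformer. The second minimum sits 2.2 kcal/mol above the first in electronic energy. The potential imitates ωB97M-V in def2-TZVPD. Vibrational terms added to these energies give a free energy barrier of 15.3 kcal/mol at 298 K (Grimme's treatment of low modes). In free energy at 298 K, the end minus the start is 1.9 kcal/mol. Only one of the two ways over the top was calculated.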